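`C/[C:1](O)=[CH:6]\[CH:4](N)[NH:5]C`

N5-C1 has to be made and C4-N5 has to be broken, and both stand in this reaction: `C/[C:1](O)=[CH:6]\[CH:4](N)[NH:5]C>>C[C:1](O)(/[CH:6]=[CH:4]/N)[NH:5]C`. By its class are meant the steps of two public data sets, computed anew, that share its pattern of bonds formed, broken and changed in order between the same elements.

What is the starting molecule? It is an open-chain enol. C1 carries a methyl group and a hydroxyl group and is doubly bonded to C6. C6 bears one hydrogen and is singly bonded to C4. C4 is the saturated carbon of the chain: it carries one hydrogen, a primary amino group and N5. N5 is a secondary amine nitrogen, with a hydrogen and a methyl group of its own. Across C1-C6 as drawn, the methyl group on C1 and the carbon C4 stand cis.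

What leaves C4, and where does it go? The whole methylamino group, attached through N5, passes from C4 to C1, across C6. C4-N5 breaks and N5-C1 forms in the same step. No hydrogen changes its atom, and the hydroxyl group, the primary amino group and both methyl groups stay on the atoms that bear them.

What happens to the double bond? C1-C6 drops to a single bond, and C4-C6 rises to a double bond. Both changes of order lie along the same three-carbon stretch, with C6 in the middle.

What shape do the reacting atoms take? At the saddle point C1, C6, C4 and N5 form a ring of four atoms.

What is new in the product? C1 is now a saturated carbon bearing the methyl group, the hydroxyl group, N5 and C6, and the primary amino group stands on the new double bond at C4, trans to C1 as drawn: the molecule is an open-chain enamine.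

Gas phase, electronic energies, barriers from the minimum at the reactant end of the path; the geometries come from B3LYP-D3(BJ)/def2-SVP.

This step's barrier is 57.1 kcal/mol at B3LYP/def2-SVP and 56.1 kcal/mol at B3LYP-D3(BJ)/def2-SVP: it moves by -1.0 kcal/mol. Its class, 181 steps computed alike, has a median of -0.4 kcal/mol for that change, with eight of ten from -1.1 kcal/mol to +0.1 kcal/mol: this step lies inside that span. A small median move, -0.4 kcal/mol: what counts on a next step of this class computed alike is the allowance, 0.7 kcal/mol around the barrier at B3LYP/def2-SVP with the median added: it held in eight of ten or more of these steps. For this step too the sum came within the allowance: 56.7 kcal/mol, 0.6 kcal/mol from its barrier at B3LYP-D3(BJ)/def2-SVP; without the median added the miss is 1.0 kcal/mol; this step is itself among the 181 steps counted.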